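In `C=C(C)[N+:3]([CH2-:7])(C)C` the nitrogen N3 carries a formal positive charge and four groups: two methyl groups, an isopropenyl group and the methylene end C7, which carries the formal negative charge. In `C[CH2:4]C` the reacting atom C4 is the central carbon, with two methyl groups on it, and H4 is one of its two hydrogens.

Which bonds have to change? C7-N3 breaks, and C4-H4 breaks. C4-C7 forms, and C7-H4 forms. So two bonds break and two form in this step. The drawn products are `C=C(C)[N:3](C)C`, with a neutral nitrogen at N3, and `C[CH:4](C)[CH3:7]`, in which C7 is a methyl group on C4.

The saddle point of this step and the minima on both sides were optimised at B3LYP-D3(BJ)/def2-SVP. Every other level here is a single point on those geometries. How high is the barrier, and how far does its number differ from level to level? The level is B3LYP-D3(BJ)/def2-SVP in the gas phase and the energies are given in electronic energy, unless something else is named; a barrier is counted from the separated molecules. On the optimised structures, the calculation gives a barrier in electronic energy above the separated molecules at B3LYP-D3(BJ)/def2-SVP in the gas phase that comes to 17.9 kcal/mol.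

What do the single points give for the same step? The first of them yields a barrier in electronic energy above the separated molecules at M06-2X/def2-TZVP//B3LYP-D3(BJ)/def2-SVP in the gas phase that comes to 26.4 kcal/mol. The second supplies a barrier in electronic energy above the separated molecules at ωB97M-V/def2-TZVP//B3LYP-D3(BJ)/def2-SVP in the gas phase that comes to 24.8 kcal/mol.

What energy lies between the two sides of the reaction? The optimised structures give a reaction energy in electronic energy between the separate, relaxed molecules of the two sides at B3LYP-D3(BJ)/def2-SVP in the gas phase that comes to -75.5 kcal/mol. The first single point yields a reaction energy in electronic energy between the separate, relaxed molecules of the two sides at M06-2X/def2-TZVP//B3LYP-D3(BJ)/def2-SVP in the gas phase that comes to -71.1 kcal/mol. The second supplies a reaction energy in electronic energy between the separate, relaxed molecules of the two sides at ωB97M-V/def2-TZVP//B3LYP-D3(BJ)/def2-SVP in the gas phase that comes to -71.6 kcal/mol.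

How far does each single-point barrier stand from the barrier on the geometry's own level? Set against B3LYP-D3(BJ)/def2-SVP, M06-2X/def2-TZVP//B3LYP-D3(BJ)/def2-SVP raises the barrier, counted from the separated molecules, by 8.5 kcal/mol, both in electronic energy in the gas phase. For the second single point, set against B3LYP-D3(BJ)/def2-SVP, ωB97M-V/def2-TZVP//B3LYP-D3(BJ)/def2-SVP raises the barrier, counted from the separated molecules, by 6.9 kcal/mol, both in electronic energy in the gas phase.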